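`COc1ccnc(NC(=O)NS(=O)(=O)c2c(Cl)cc[c:7]([NH:2][C:1](=[O:4])[C:6](F)(F)C(F)(F)C(F)(F)F)[cH:3]2)n1`

This molecule has a pyrimidine ring and a benzene ring, joined by a sulfonylurea bridge. The pyrimidine carries a methoxy group, and its carbon between the ring nitrogens holds the urea nitrogen. At the other end of the bridge, the sulfonyl sulfur sits on the benzene ring, with a chlorine on the neighbouring carbon. C3 stands between the sulfonyl-bearing carbon and C7, and C7 holds the amide nitrogen N2. N2 also holds H2 and the carbonyl carbon C1, while C1 carries O4 and C6, the first carbon of the perfluoropropyl chain.

`COc1ccnc(NC(=O)NS(=O)(=O)c2c(Cl)cc[c:7]([NH:2][C:1](=[O:4])[C:6](F)(F)C(F)(F)C(F)(F)F)[cH:3]2)n1`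

The moving part is C1-N2, where the fluorinated acyl group meets the nitrogen on the benzene ring. The motion is a turn about the bond from carbon to nitrogen of an N-aryl amide. The side of O4 is held by C7 in the form it leaves and by H2 in the form it reaches. Both geometries and energies are those of a neural network potential, OrbMol v2.

The forecast came from the drawing, the kind of step and a note on the starting form, with no number in view. The forecaster took C1-N2 for a bond with partial double-bond character and read the start as the familiar secondary anilide, with the ring almost in line with the amide, a ring hydrogen lightly touching O4 and H2 near the alpha fluorines. At the end, the forecaster pictured H2 facing O4 and the ring pushed against the fluorinated chain, forced out of plane, losing its overlap with the amide and meeting repulsion from the fluorines, and judged the climb a little steeper than in an ordinary anilide. For the barrier, the reasoning was that turning the bond broke the donation of the nitrogen lone pair into the carbonyl. The withdrawing chain made the carbonyl hungrier and strengthened that donation, while the ring competed for the same electrons, and the forecaster let these roughly offset to land somewhat below a simple alkyl amide. At the transition state the lone pair lay orthogonal to the carbonyl, and C1-N2 was pictured stretching toward a single bond, held a little short of one by the electron-poor acyl carbon.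

Barriers count from the starting minimum, in gas-phase electronic energy. The calculation places a saddle point 21.5 kcal/mol above the start on the path. The path began from one initial conformer. The guess of 15.0 kcal/mol for the barrier came out 6.5 kcal/mol too low. The step ends 6.5 kcal/mol above its start. That leaves a return barrier of 15.0 kcal/mol. For the end minus the start the forecast stood at 5.0 kcal/mol, 1.5 kcal/mol too low. OrbMol v2 mimics ωB97M-V with def2-TZVPD.

The amide carries the next readings. At the saddle point C1-N2 reads 1.42 Å; it is 1.35 Å in the form it leaves and 1.36 Å in the form it reaches. For the axis at the transition state the guess came to 1.43 Å, 0.01 Å too long. C1-O4 measures 1.19 Å in the transition state, against 1.21 Å in the form it leaves and 1.21 Å in the form it reaches. The angle sum at N2 is 360° in the form it leaves, about 345° at the transition state and 360° in the form it reaches.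

For anyone sketching the turn on paper, the atoms to follow are O4, H2 and C7. The torsion angle O4-C1-N2-H2 runs from about 180° in the form it leaves to 66° at the saddle and to about 0° in the form it reaches. At the transition state the dihedral angle O4-C1-N2-C7 comes to -68°; it is about -5° in the form it leaves and about 175° in the form it reaches. At the saddle point C7 and H2 straddle the carbonyl plane and lean toward O4.

The neighbours of C1-N2 take part too. A turn about C7-N2 comes with the motion. The twist about C7-N2 (zero when flat) moves from about 5° through about 25° at the saddle to about 90°. C1-C6 turns as well on the way. C1-C6 moves from 1.55 Å in the form it leaves to 1.54 Å at the saddle point and to 1.55 Å in the form it reaches. Just one of the two ways over the top was calculated.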